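`CC[C:3]([CH:5]=[CH2:2])=[CH2:1].C/[CH:7]=[CH:6]/[N+](=O)[O-]`

Six carbons make up the ring in which everything happens here: C1, C3, C5 and C2 from the diene `C=CC(=C)CC`, and C6 and C7 from the nitroalkene `C/C=C/[N+](=O)[O-]`. At the saddle point these reacting atoms form a ring of six, and the approach is endo. The labelled equation is `CC[C:3]([CH:5]=[CH2:2])=[CH2:1].C/[CH:7]=[CH:6]/[N+](=O)[O-]>>CC[C:3]1=[CH:5][CH2:2][C@H:6]([N+](=O)[O-])[C@@H:7](C)[CH2:1]1`.

Reading the drawn structures, two new bonds appear. C2-C6 forms at the carbon that carries the nitro group, and C1-C7 forms at the carbon that carries the methyl group. The bond C5-C3 rises to a double bond. Each of C2-C5, C3-C1 and C6-C7 drops to a single bond. The product `CC[C:3]1=[CH:5][CH2:2][C@H:6]([N+](=O)[O-])[C@@H:7](C)[CH2:1]1` is a cyclohexene with the ethyl group on its alkene carbon C3, and with the nitro and methyl groups on neighbouring ring carbons.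

The saddle point and the minima on both sides were optimised at B3LYP-D3(BJ)/def2-SVP; every other level named below is a single point on those structures. What does a chemist who only wants one barrier have to ask? How high is it at the geometry's own level, what do the other three levels say for the very same step, and how many kilocalories lie between their answers?

A word on bookkeeping comes before any energy: barriers are counted from the separated molecules; unless something else is named they are given in electronic energy, in the gas phase, at B3LYP-D3(BJ)/def2-SVP. The geometry's own level returns a barrier in electronic energy above the separated molecules at B3LYP-D3(BJ)/def2-SVP in the gas phase that comes to 9.5 kcal/mol. With the other hybrid and the same basis set, the step has a barrier in electronic energy above the separated molecules at PBE0-D3(BJ)/def2-SVP//B3LYP-D3(BJ)/def2-SVP in the gas phase that comes to 8.1 kcal/mol. Next comes a barrier in electronic energy above the separated molecules at PBE0-D3(BJ)/def2-TZVP//B3LYP-D3(BJ)/def2-SVP in the gas phase that comes to 11.4 kcal/mol. The fourth level yields a barrier in electronic energy above the separated molecules at ωB97M-V/def2-TZVP//B3LYP-D3(BJ)/def2-SVP in the gas phase that comes to 16.6 kcal/mol.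

Now the reaction energies, in the same order. Ring closure comes out with a reaction energy in electronic energy between the separate, relaxed molecules of the two sides at B3LYP-D3(BJ)/def2-SVP in the gas phase that comes to -48.9 kcal/mol. Then there is a reaction energy in electronic energy between the separate, relaxed molecules of the two sides at PBE0-D3(BJ)/def2-SVP//B3LYP-D3(BJ)/def2-SVP in the gas phase that comes to -58.8 kcal/mol. The third entry is a reaction energy in electronic energy between the separate, relaxed molecules of the two sides at PBE0-D3(BJ)/def2-TZVP//B3LYP-D3(BJ)/def2-SVP in the gas phase that comes to -52.2 kcal/mol, and the fourth is a reaction energy in electronic energy between the separate, relaxed molecules of the two sides at ωB97M-V/def2-TZVP//B3LYP-D3(BJ)/def2-SVP in the gas phase that comes to -49.9 kcal/mol.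

That leaves the shifts in the barrier. Set against B3LYP-D3(BJ)/def2-SVP, PBE0-D3(BJ)/def2-SVP//B3LYP-D3(BJ)/def2-SVP lowers the barrier, counted from the separated molecules, by 1.4 kcal/mol, both in electronic energy in the gas phase. Set against B3LYP-D3(BJ)/def2-SVP, PBE0-D3(BJ)/def2-TZVP//B3LYP-D3(BJ)/def2-SVP raises the barrier, counted from the separated molecules, by 1.9 kcal/mol, both in electronic energy in the gas phase. Set against B3LYP-D3(BJ)/def2-SVP, ωB97M-V/def2-TZVP//B3LYP-D3(BJ)/def2-SVP raises the barrier, counted from the separated molecules, by 7.1 kcal/mol, both in electronic energy in the gas phase.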